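Question: in the step `C/[N:6]=[N+:3](\C)[N-:4]c1ccc(Br)cc1.FC(F)(F)[C:2]#[CH:7]>>C[N:6]1[N:3](C)[N:4](c2ccc(Br)cc2)[CH:7]=[C:2]1C(F)(F)F`, how far on its path does the saddle point lie, and where does that place the step among the others of its class?

Two bonds have to be made, N6-C2 and N4-C7, and three existing bonds of the partners enter the account beside them. N6-N3 drops to a single bond; in the left-hand reactant it is drawn as a double bond. C2-C7 drops to a double bond; in the right-hand reactant it is drawn as a triple bond. N3-N4 is drawn as a single bond on both sides of the arrow. No bond is drawn as breaking.

The step drawn here, read from left to right, is a 1,3-dipolar cycloaddition of an azimine to an alkyne.

The azimine is a chain of three nitrogen atoms, N6, N3 and N4. N3, in the middle of the chain, carries a formal positive charge, and N4, at one terminus, carries a formal negative charge. Each of the three nitrogen atoms bears a substituent as drawn: N6 bears a methyl group, N3 bears another methyl group, and N4 bears a phenyl ring with a bromine atom para to the nitrogen.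

The alkyne is a terminal one with two reacting carbon atoms. C7 bears a hydrogen atom, and C2 bears a trifluoromethyl group. The drawing joins the methyl-bearing N6 to the trifluoromethyl-bearing C2, and it joins the aryl-bearing N4 to the hydrogen-bearing C7.

At the saddle point the reacting atoms N6, N3, N4, C7 and C2 form a ring of five atoms.

The product is a neutral molecule with a five-membered ring of three nitrogen atoms and two carbon atoms. Its nitrogen atoms stand in an unbroken row, and its two carbon atoms are joined by the double bond. Every substituent stays on the atom that bore it in the reactants: the methyl groups on N6 and N3, the bromophenyl ring on N4, the trifluoromethyl group on C2 and the hydrogen atom on C7. The formal charges of the azimine are gone from the drawing of the product.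

How far a bond has come means the share that it has made of its change in Wiberg bond order between the path's two ends; energies are electronic, at B3LYP-D3(BJ)/def2-SVP, in the gas phase, counted from the complex of the two partners. The step has a barrier of 16.1 kcal/mol and a reaction energy of -46.7 kcal/mol. The saddle point in numbers: N6-C2 2.10 Å (bond order 0.36) and N4-C7 2.15 Å (bond order 0.34). At the saddle point the two forming bonds have come 32% of their way on the mean; its class, 158 steps computed alike, has a median of 30%, with eight of ten from 28% to 32%: this step lies at the upper edge of that span. Cut in two at their median reaction energy, -51.5 kcal/mol, these steps part so: the more downhill half has its saddle points at a median of 29%, the other half at 30%: in this class the two halves do not part clearly; this step is of the less downhill half. The 87 classes computed alike, cut in three by their median reaction energies: in the most downhill third (-107.9 kcal/mol to -31.5 kcal/mol) the classes' saddle points lie at a median of 27%, in the middle third at 39%, in the third at the uphill end (-9.5 kcal/mol to +39.7 kcal/mol) at 51%; this step's class, at -51.5 kcal/mol, is of the first third; for related steps textbooks know this direction, the more downhill the earlier the saddle point, as the Hammond postulate.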